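In `Brc1ccc([C:8]#[N+:9][CH2-:1])cc1.CCC[C:6]#[N:2]>>CCC[C:6]1=[N:2][CH2:1][N:9]=[C:8]1c1ccc(Br)cc1` two bonds have to be made: C8-C6 forms between the carbon that carries the bromophenyl ring and the cyano carbon, and C1-N2 forms between the methylene end and the cyano nitrogen. The drawing has no bond that has to be broken outright. C6-N2 and C8-N9 are drawn triple on the left and double on the right. On the left, `[CH2-:1][N+:9]#[C:8]c1ccc(Br)cc1` carries a formal negative charge on C1 and a formal positive charge on N9, while `CCC[C:6]1=[N:2][CH2:1][N:9]=[C:8]1c1ccc(Br)cc1` is drawn with no formal charges. The atoms C1, N2, C6, C8 and N9 make up the five-membered ring of that product, with the propyl chain on C6 and the bromophenyl ring on C8.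

As drawn, from left to right, this step is a 1,3-dipolar cycloaddition of a nitrile ylide to a cyano group.

The saddle point and the minima on both sides were optimised at B3LYP-D3(BJ)/def2-SVP in gas phase, and each further level is a single point on those geometries. How high is the saddle point, what energy lies between the two sides of the step, and how far do these numbers differ from one level to another? Unless something else is named, an energy here is an electronic energy at B3LYP-D3(BJ)/def2-SVP in the gas phase and a barrier is counted from the separated molecules. For the saddle point, the calculation finds a barrier of 5.8 kcal/mol in electronic energy above the separated molecules at B3LYP-D3(BJ)/def2-SVP in the gas phase. For the whole step, it finds a -59.6 kcal/mol reaction energy in electronic energy between the separate, relaxed molecules of the two sides at B3LYP-D3(BJ)/def2-SVP in the gas phase.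

The second level, B3LYP/def2-SVP, keeps the basis set of the geometry's own level. Single points there give a barrier of 12.0 kcal/mol in electronic energy above the separated molecules at B3LYP/def2-SVP//B3LYP-D3(BJ)/def2-SVP in the gas phase. The whole step comes out with a -52.5 kcal/mol reaction energy in electronic energy between the separate, relaxed molecules of the two sides at B3LYP/def2-SVP//B3LYP-D3(BJ)/def2-SVP in the gas phase. How large is the shift in the barrier? Set against B3LYP-D3(BJ)/def2-SVP, B3LYP/def2-SVP//B3LYP-D3(BJ)/def2-SVP raises the barrier, counted from the separated molecules, by 6.2 kcal/mol; both barriers are in electronic energy in the gas phase.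

One further set of single points remains. What does it give for the same two quantities? For the saddle point there is a barrier of 10.1 kcal/mol in electronic energy above the separated molecules at ωB97X-D/def2-TZVP//B3LYP-D3(BJ)/def2-SVP in the gas phase. For the whole step there is a -61.4 kcal/mol reaction energy in electronic energy between the separate, relaxed molecules of the two sides at ωB97X-D/def2-TZVP//B3LYP-D3(BJ)/def2-SVP in the gas phase. And the shift in the barrier against the geometry's own level? Set against B3LYP-D3(BJ)/def2-SVP, ωB97X-D/def2-TZVP//B3LYP-D3(BJ)/def2-SVP raises the barrier, counted from the separated molecules, by 4.3 kcal/mol; both barriers are in electronic energy in the gas phase.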